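I start with what is drawn. The first molecule is `CO[C:8]1=[CH:3]C[CH:5]=[CH:2]1`. I read a five-membered ring with a methoxy group on C8. C8 is double-bonded to C3, and its other ring neighbour C2 is double-bonded to C5, so C3 and C5 are the termini of a diene. A methylene group links C3 and C5. The methoxy group therefore sits next to C3 and two bonds away from C5.

The second molecule is `C1COC([CH:1]=[O:7])O1`. C1 is an aldehyde carbon, O7 is its carbonyl oxygen, and C1 also carries an acetal ring of five atoms with two ring oxygens.

Two bonds must form, and I see two ways to pair the atoms. In the para pairing, C5-C1 and C3-O7 form. In the meta pairing, C3-C1 and C5-O7 form. Each pairing comes as an endo path and an exo path, which makes four paths. One of them as drawn: `CO[C:8]1=[CH:3]C[CH:5]=[CH:2]1.C1COC([CH:1]=[O:7])O1>>CO[C:8]1=[CH:2][C@@H:5]2C[C@H:3]1[O:7][C@@H:1]2C1OCCO1`. The endo para path ends at `CO[C:8]1=[CH:2][C@@H:5]2C[C@H:3]1[O:7][C@@H:1]2C1OCCO1`, the exo meta path at `CO[C:8]1=[CH:2][C@H:5]2C[C@@H:3]1[C@H:1](C1OCCO1)[O:7]2`, the endo meta path at `CO[C:8]1=[CH:2][C@@H:5]2C[C@H:3]1[C@H:1](C1OCCO1)[O:7]2` and the exo para path at `CO[C:8]1=[CH:2][C@@H:5]2C[C@H:3]1[O:7][C@H:1]2C1OCCO1`. In all four, C2-C8 rises to a double bond, while C5-C2, C8-C3 and C1-O7 each drop to a single bond. The reacting atoms form a ring of six atoms at each transition state.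

What would one expect from the structures alone? The forecaster reasoned that the methoxy group would push electron density onto C3. It reasoned that C3 would then be the most nucleophilic diene carbon. It judged that C1 would be the electrophilic end of the carbonyl group. The forecaster expected that pairing C3 with C1 and C5 with O7 would stabilise the transition state. It expected that both meta paths would lie below both para paths. The forecaster thought that the acetal ring would have more room in the exo paths. It expected that exo would lie slightly below endo within each pair, and that this split would be smaller than the one between meta and para.

The setting, unless another is named: electronic energy, ωB97M-V/def2-TZVP//B3LYP-D3(BJ)/def2-SVP, the gas phase, with a barrier measured from the separated molecules.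

The blind forecast that the barriers would rise in the order the exo meta path, the endo meta path, the exo para path and the endo para path does not hold: in rising order of the barrier in electronic energy above the separated molecules at ωB97M-V/def2-TZVP//B3LYP-D3(BJ)/def2-SVP in the gas phase: the endo meta path, 8.6 kcal/mol; the exo meta path, 11.2 kcal/mol; the endo para path, 15.7 kcal/mol; the exo para path, 18.2 kcal/mol.

I take the meta pair next. The endo meta path is favoured over the exo meta path, of the paths computed, and the barrier in electronic energy above the separated molecules at ωB97M-V/def2-TZVP//B3LYP-D3(BJ)/def2-SVP in the gas phase of the endo meta path lies 2.6 kcal/mol below that of the exo meta path. I set the two endo paths side by side as well: the barrier in electronic energy above the separated molecules at ωB97M-V/def2-TZVP//B3LYP-D3(BJ)/def2-SVP in the gas phase of the endo meta path lies 7.1 kcal/mol below that of the endo para path. Across the four paths I note a range of 9.6 kcal/mol between the lowest and the highest value of the barrier in electronic energy above the separated molecules at ωB97M-V/def2-TZVP//B3LYP-D3(BJ)/def2-SVP in the gas phase in the series.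

Now the transition states, one path at a time. By bond order is meant the Wiberg bond order in the IAO basis, at B3LYP-D3(BJ)/def2-SVP.

I begin with the endo para path. C5-C1 has covered 54% of the way to its product bond order at the transition state of the endo para path, and C3-O7 has covered 30% of the way to its product bond order. The two forming bonds have made 42% of their change in bond order on average, and the transition state of the endo para path is central.

I go on to the exo meta path. C3-C1 has covered 61% of the way to its product bond order at the transition state of the exo meta path, and C5-O7 has covered 25% of the way to its product bond order. The two forming bonds have made 43% of their change in bond order on average, and the transition state of the exo meta path is central.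

Then the endo meta path. C3-C1 has covered 55% of the way to its product bond order at the transition state of the endo meta path, and C5-O7 has covered 23% of the way to its product bond order. The two forming bonds have made 39% of their change in bond order on average, and the transition state of the endo meta path is early.

That leaves the exo para path. C5-C1 has covered 58% of the way to its product bond order at the transition state of the exo para path, and C3-O7 has covered 30% of the way to its product bond order. The two forming bonds have made 44% of their change in bond order on average, and the transition state of the exo para path is central.

One more comparison across the four paths. In rising order of the synchronicity at the transition state: the endo meta path, 0.58, and the exo meta path, 0.58, about the same; the exo para path, 0.68, and the endo para path, 0.71, about the same.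

Now the reaction energies. In rising order of the reaction energy in electronic energy between the separate, relaxed molecules of the two sides at ωB97M-V/def2-TZVP//B3LYP-D3(BJ)/def2-SVP in the gas phase: the endo meta path, -19.2 kcal/mol; the exo meta path, -18.0 kcal/mol; the endo para path, -16.9 kcal/mol, and the exo para path, -16.3 kcal/mol, about the same.

Does the reaction energy go along with the barrier here?

Among the four paths, in every pair that differs in both, the lower barrier in electronic energy above the separated molecules at ωB97M-V/def2-TZVP//B3LYP-D3(BJ)/def2-SVP in the gas phase goes with the lower reaction energy between the separate, relaxed molecules of the two sides; in one further pair the barrier differs though the reaction energy does not.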